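Exam question: trace the step `CC[C:7]([O:9][CH2:3][CH:4]=[CH2:6])=[S:8]>>CC[C:7](=[O:9])[S:8][CH2:6][CH:4]=[CH2:3]` from the reactant end of its path towards the product end, and state where its transition state lies and how high it stands.

At the reactant end the molecule is `[CH2:6]=[CH:4][CH2:3][O:9][C:7](=[S:8])CC`. C7 carries an ethyl group, a double bond to S8 and a single bond to O9. O9 is bonded to C3, a methylene carbon. C3 is bonded to C4, and C4 is double-bonded to C6, a methylene end. Read along the chain, S8, C7, O9, C3, C4 and C6 are six atoms in a row, with S8 at one end and C6 at the other. At the product end the molecule is `[CH2:3]=[CH:4][CH2:6][S:8][C:7](=[O:9])CC`. Here S8 is bonded to C6 and to C7, and O9 is bonded to C7 alone. C3 is now a methylene end, double-bonded to C4, and C6 is the methylene carbon on S8. Both drawings hold the same atoms, and the ethyl group stays on C7.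

Comparing the two drawings, S8-C6 forms and O9-C3 breaks. C7-O9 rises to a double bond and S8-C7 drops to a single bond. C3-C4 rises to a double bond and C4-C6 drops to a single bond. As drawn, from left to right, this step is a concerted [3,3] rearrangement of an O-allylic thiono compound to the S-allylic thiolo compound. The path has a single stage.

Following the path calls for energies and bond orders. Barriers are counted from the minimum at the reactant end of the path; unless something else is named they are given in electronic energy, in the gas phase, at B3LYP-D3(BJ)/def2-SVP. By bond order is meant the Wiberg bond order in the IAO basis, by charge the IAO charge. The bonds to look at are S8-C6 and O9-C3. 26% into the stretch of the path in which the bonds change, the electronic energy at B3LYP-D3(BJ)/def2-SVP in the gas phase stands at 29.7 kcal/mol above the minimum at the reactant end of the path; S8-C6 is 2.63 Å long (bond order 0.21), O9-C3 is 1.79 Å long (0.56).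

Where does the transition state lie? The transition state lies at 32% of the stretch of the path in which the bonds change, and judged by how far the bond changes have come, the transition state is early. At the transition state the reacting atoms form a ring of six atoms, and in the calculation these atoms lie roughly as in the chair form of cyclohexane, not as in its boat form.

How high does the transition state stand above the reactant end? The calculation gives a barrier of 30.3 kcal/mol in electronic energy above the minimum at the reactant end of the path at B3LYP-D3(BJ)/def2-SVP in the gas phase. Beside it stands a barrier of 35.1 kcal/mol in electronic energy above the minimum at the reactant end of the path at ωB97M-V/def2-TZVP//B3LYP-D3(BJ)/def2-SVP in the gas phase.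

Again the atoms to look at are S8 and C6, O9 and C3. 51% into the stretch of the path in which the bonds change, the electronic energy at B3LYP-D3(BJ)/def2-SVP in the gas phase stands at 26.6 kcal/mol above the minimum at the reactant end of the path; S8-C6 is 2.45 Å long (bond order 0.53), O9-C3 is 2.10 Å long (0.20). At 51% of that stretch the path is not yet at its end: the energy there lies 39.0 kcal/mol above the minimum at the product end of the path. The step has a reaction energy in electronic energy between the minima at the two ends of the path at B3LYP-D3(BJ)/def2-SVP in the gas phase that comes to -12.4 kcal/mol.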